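The forecaster could see the drawn structures and the list of bonds that change, and it could see no number of the calculation. The step as drawn is `N#Cc1ccc([C@@H:7]([CH:4]=[CH2:2])[S:6][C:8]#[N:3])cc1>>N#Cc1ccc(/[CH:7]=[CH:4]/[CH2:2][N:3]=[C:8]=[S:6])cc1`. As drawn, from left to right, this step is a [3,3]-sigmatropic rearrangement of an allylic cyanate or thiocyanate to an isocyanate or isothiocyanate.

On the left side, C7 carries the aryl ring with its para cyano group, the alkene carbons C4 and C2, and the sulfur S6. S6 is joined to C8, and C8 is triple-bonded to N3. On the right side, N3 is joined to C2, C8 is double-bonded to both N3 and S6, and the alkene lies between C7 and C4, next to the ring. Six atoms take part: S6, C7, C4, C2, N3 and C8. N3-C2 forms and S6-C7 breaks. C4-C2 drops to a single bond, C7-C4 rises to a double bond, N3-C8 drops to a double bond and C8-S6 rises to a double bond.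

The forecaster reasoned that the benzylic carbon-sulfur bond should break easily because the aryl ring would stabilise positive character at C7. It thought the cyano group would weaken that stabilisation slightly. The forecaster expected S6-C7 to be well stretched at the transition state, with the gain in conjugation behind that stretch. The thiocyanate nitrogen was thought to be only weakly nucleophilic, so N3-C2 should stay long at that point. The forecaster reasoned that conversion of the thiocyanate into the more stable isothiocyanate and formation of a conjugated alkene would release energy. From this the forecaster concluded that the transition state would be central. The forecaster judged that the barrier should be typical of a benzylic substrate that reacts readily on gentle heating.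

The optimised saddle point has a single imaginary frequency of 211i cm-1, and at this point the reacting atoms form a ring of six atoms. The bond that breaks is the place to start. The reactant holds S6-C7 measuring 1.90 Å at the reactant end of the path. At the transition state the computed geometry has S6-C7 measuring 2.65 Å at the transition state. The forecast of 2.50 Å for S6-C7 was 0.15 Å too short, which counts as a hit. The bond that forms can be read from its far end, and the product holds N3-C2 measuring 1.43 Å at the product end of the path. The transition state in turn has N3-C2 measuring 2.25 Å at the transition state. On this distance, the forecast of 2.25 Å for N3-C2 was exactly right, which counts as a hit.

How far have the bonds come at this point? For this question, the bond orders are of Wiberg's kind, in the IAO basis and the charges are IAO charges, at B3LYP-D3(BJ)/def2-SVP. The bonds that form and break show N3-C2 with a bond order of 0.24 at the transition state and S6-C7 with a bond order of 0.29. In the same structure the calculation has C8-S6 with a bond order of 1.49 and C7-C4 with a bond order of 1.42. Beside them stand N3-C8 with a bond order of 2.43 and C4-C2 with a bond order of 1.51. Against the two ends of the path, N3-C2 has made 24% of its change in bond order, and S6-C7 has made 68% of its change in bond order. The two forming and breaking bonds have made 46% of their change in bond order on average. The blind forecast that the transition state would be central holds: the transition state is central. At the transition state, S6-C7 is further along than N3-C2. Along the path the bonds change in one stage, and along the path S6-C7 changes before N3-C2. The motion at the saddle point divides in its own way: of the stretching of the two forming and breaking bonds in the imaginary mode, N3-C2 makes up 77%. For the sulfur, the computed charges are S6 with a charge of 0.21 e at the reactant end of the path and S6 with a charge of -0.02 e at the transition state. For the nitrogen, they are N3 with a charge of -0.23 e at the reactant end of the path and N3 with a charge of -0.30 e at the transition state.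

The energies come last. Energies are given in electronic energy at M06-2X/def2-TZVP//B3LYP-D3(BJ)/def2-SVP in the gas phase and a barrier is counted from the reactant at its lowest located minimum, unless something else is named. Over the whole step the calculation gives a reaction energy of -11.7 kcal/mol at M06-2X/def2-TZVP//B3LYP-D3(BJ)/def2-SVP in the gas phase, in electronic energy, between the reactant and the product, each at its lowest located minimum. The climb to the transition state comes out as a barrier of 21.1 kcal/mol at M06-2X/def2-TZVP//B3LYP-D3(BJ)/def2-SVP in the gas phase, in electronic energy, above the reactant at its lowest located minimum. The blind forecast of 25.0 kcal/mol for the barrier in electronic energy above the reactant at its lowest located minimum at M06-2X/def2-TZVP//B3LYP-D3(BJ)/def2-SVP in the gas phase was 3.9 kcal/mol too high.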